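Start with the ring of six reacting atoms, and read them off this reaction of the 4-bromophenyl member: `[CH2:8]=[CH:3][CH:5]=[CH2:7].Brc1ccc(C[CH:1]=[O:9])cc1>>Brc1ccc(C[C@@H:1]2[CH2:8][CH:3]=[CH:5][CH2:7][O:9]2)cc1`. Walk round it with me. C8, C3, C5 and C7 belong to the diene, `[CH2:8]=[CH:3][CH:5]=[CH2:7]`, while C1 and O9 are the carbonyl carbon and oxygen of its partner, `[O:9]=[CH:1]Cc1ccc(Br)cc1`. Which bonds are new? There are two: C8-C1 forms and C7-O9 forms, and these close the ring. Inside the ring, C1-O9 drops to a single bond. C8-C3 and C5-C7 each drop to a single bond as well, and C3-C5 rises to a double bond.

Now for the one change. The diene stays as it is, and in the partner the 4-bromophenyl group gives way to the dimethylcarbamoyl group, which gives you `CN(C)C(=O)C[CH:1]=[O:9]`. Where does the new group sit? C1 gains a bond. A methylene stands next to C1, and the varied group stands on that methylene, outside the ring. So you have two things to ask. What does the exchange do to the barrier? And what does it do to each new bond?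

You need a common footing for the energies: here the level is ωB97M-V/def2-TZVP//B3LYP-D3(BJ)/def2-SVP in the gas phase, energies are told in electronic energy and a barrier is measured from the separated molecules, save where something else is named. So, what happens to the barrier? From the dimethylcarbamoyl member to the 4-bromophenyl member the barrier in electronic energy above the separated molecules at ωB97M-V/def2-TZVP//B3LYP-D3(BJ)/def2-SVP in the gas phase goes down by 1.2 kcal/mol, from 25.0 kcal/mol to 23.8 kcal/mol.

Now open up each member's transition state, and for the bonds keep this in mind: the bond orders are of Wiberg's kind, in the IAO basis, at B3LYP-D3(BJ)/def2-SVP. Take C8-C1 for a start, the new bond at C1, the atom next to the methylene: how far has it come in each member? Then go to C7-O9, at the oxygen end of the ring, and ask the same. And how evenly do the two bonds change? Put the members side by side, and the two members are about the same in the mean share of their change in bond order that the two forming bonds have made, the share of its change in bond order that C8-C1 has made, the share of its change in bond order that C7-O9 has made and the synchronicity, all at the transition state.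

Where on the path does the saddle point stand? The transition state is central in both members. And where does the step end? The reaction energy in electronic energy between the separate, relaxed molecules of the two sides at ωB97M-V/def2-TZVP//B3LYP-D3(BJ)/def2-SVP in the gas phase for the dimethylcarbamoyl member, -28.2 kcal/mol, and that for the 4-bromophenyl member, -28.8 kcal/mol, are about the same.

Finally, go to the level that produced the geometries, and lay its barriers beside the ones you have already seen: the barrier in electronic energy above the separated molecules at B3LYP-D3(BJ)/def2-SVP in the gas phase for the 4-bromophenyl member, 17.4 kcal/mol, is lower than that for the dimethylcarbamoyl member, 19.7 kcal/mol. The members are compared by their endo transition states, and the exo ones are left out.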